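Take this step and ask which bonds have to be made and broken between the labelled atoms: `CC[C:2](C)=[N+:3]=[N-:6].CS[CH:5]=[CH2:4]>>CC[C@:2]1(C)[N:3]=[N:6][C@@H:5](SC)[CH2:4]1`. As drawn, from left to right, this step is a 1,3-dipolar cycloaddition of a diazo compound to an alkene.

Which bonds are new on the product side? Two bonds form: C2-C4 and N6-C5. And what is gone? Nothing comes apart completely: C2-N3 drops to a single bond, and C4-C5 drops to a single bond.

What are you starting from? On the left stands the diazo compound `CC[C:2](C)=[N+:3]=[N-:6]`, with C2 doubly bonded to N3. N3 has a formal positive charge, and N6, at the end of the chain, has a formal negative charge. Its partner is the alkene `[CH2:4]=[CH:5]SC`, a methylene end C4 doubly bonded to C5, and C5 carries a sulfur atom with a methyl group on it.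

And what do you get? The product `CC[C@@:2]1(C)[CH2:4][C@H:5](SC)[N:6]=[N:3]1` is one neutral molecule with a ring of five atoms: C2 with its methyl and ethyl groups, N3 doubly bonded to N6, C5 with the methylthio group and one hydrogen, and the methylene C4 joined back to C2. C2 and C5 are both drawn as stereocentres.

The two levels differ in how the energy is computed, not in the structures: the geometries are those of B3LYP-D3(BJ)/def2-SVP; a reaction energy is the difference between the separate, relaxed molecules of the two sides; electronic energies in the gas phase are used throughout. For this step the calculation gives a reaction energy of -37.4 kcal/mol at B3LYP-D3(BJ)/def2-SVP and of -32.7 kcal/mol at B3LYP-D3(BJ)/def2-TZVP: a shift of +4.7 kcal/mol. For this class (719 counted steps), the median shift is +4.7 kcal/mol and eight of ten fall between +3.8 kcal/mol and +6.3 kcal/mol; this step is among those counted and lies inside that span. For a further step in this class, its reaction energy at B3LYP-D3(BJ)/def2-SVP plus 4.7 kcal/mol stands for the one at B3LYP-D3(BJ)/def2-TZVP, give or take 1.6 kcal/mol, that span's farthest reach from its median; that margin is on the change of level alone. On this step -37.4 kcal/mol plus 4.7 kcal/mol gives -32.7 kcal/mol, which is the value computed at B3LYP-D3(BJ)/def2-TZVP to the tenth. For steps of this kind the more reliable ωB97M-V/def2-TZVP puts the reaction energy about 11 kcal/mol lower than B3LYP-D3(BJ)/def2-TZVP does, which would make it about -44 kcal/mol for this step.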